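A: The forecaster saw this step: `C[O:7][C:4](=[O:2])[CH:1]=[O:8]>>[O+:2]#[C-:4].[O+:8]#[C-:1].C[OH:7]`. The forecaster pictured a single fragmentation into two molecules of carbon monoxide and one of methanol.

B: Which bonds are in play?

A: C1-H1, C4-C1 and O7-C4 break, and O7-H1 forms. C1-O8 and C4-O2 are drawn as double bonds in the ester aldehyde and as triple bonds in the two carbon monoxide molecules.

B: What price did the forecaster put on all that, and on what grounds?

A: The forecaster reasoned that H1 would have to cross from C1 to O7 through a tight four-membered ring of H1, C1, C4 and O7. The forecaster argued that the barrier would come from weakening three bonds in that one event. The forecaster thought the two carbonyl groups would help, but that the tight ring would still set the height of the barrier.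

B: And the shape of the saddle point?

A: The forecaster expected C4-C1 to be strongly stretched but still partly bonded. O7-C4 was expected to stretch less, since that bond should break in concert with the transfer of H1 to O7. The forecaster judged that large extensions with H1 still shared between C1 and O7 would make the transition state central.

B: What does the calculation have at that saddle point?

A: It has a single imaginary frequency of 1293i cm-1. In that mode, O7-H1 makes up 55% of the stretching of the four forming and breaking bonds in the imaginary mode, and C1-H1 makes up 42% of the stretching of the four forming and breaking bonds in the imaginary mode.

B: What of C4-C1?

A: The optimised structures have a C4-C1 distance of 1.54 Å at the reactant end of the path and a C4-C1 distance of 2.06 Å at the transition state. The forecast of 2.00 Å for C4-C1 was 0.06 Å too short, which counts as a hit.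

B: And the ester carbon-oxygen bond, O7-C4?

A: The computed geometry has an O7-C4 distance of 1.34 Å at the reactant end of the path and an O7-C4 distance of 1.67 Å at the transition state. The forecast of 1.85 Å for O7-C4 was 0.18 Å too long.

B: Where is H1 at that point?

A: For H1 the saddle point has a C1-H1 distance of 1.32 Å and an O7-H1 distance of 1.26 Å. For comparison, the two ends of the path have a C1-H1 distance of 1.12 Å at the reactant end of the path and an O7-H1 distance of 0.97 Å at the product end of the path.

B: How far has each bond come?

A: For what comes next, by bond order is meant the Wiberg bond order in the IAO basis, by charge the IAO charge, at B3LYP-D3(BJ)/def2-SVP. The bond order of O7-C4 at the transition state, 0.61, is larger than that of C4-C1, 0.46, and the bond order of C1-H1 at the transition state, 0.53, is smaller than that of O7-C4, 0.61. At the transition state, C1-H1 and O7-H1 are about equally far along, and at the transition state, C4-C1 and O7-C4 are about equally far along. The four forming and breaking bonds have made 45% of their change in bond order on average at the transition state. The blind forecast that the transition state would be central holds: this is a central transition state.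

B: What does the charge on the moving atom do?

A: H1 carries a charge of 0.11 e on H1 at the reactant end of the path and a charge of 0.28 e on H1 at the transition state. C4 carries a charge of 0.46 e on C4 at the reactant end of the path and a charge of 0.22 e on C4 at the transition state.

B: Is there any intermediate on the way?

A: The path runs in one stage, and along the path C1-H1 and O7-C4 change together.

B: Now the energies. How high is the climb?

A: For all of these, energies are given in electronic energy at ωB97M-V/def2-TZVP//B3LYP-D3(BJ)/def2-SVP in the gas phase, unless something else is named, and a barrier is counted from the minimum at the reactant end of the path. Between the two ends the path shows a reaction energy of 7.7 kcal/mol in electronic energy between the minima at the two ends of the path at ωB97M-V/def2-TZVP//B3LYP-D3(BJ)/def2-SVP in the gas phase. With the saddle point and the minima on both sides kept as optimised at B3LYP-D3(BJ)/def2-SVP, the barrier in electronic energy above the minimum at the reactant end of the path in the gas phase comes to 69.5 kcal/mol at B3LYP-D3(BJ)/def2-SVP, 70.8 kcal/mol at M06-2X/def2-TZVP and 69.4 kcal/mol at ωB97M-V/def2-TZVP. The blind forecast of 68.0 kcal/mol for the barrier in electronic energy above the minimum at the reactant end of the path at ωB97M-V/def2-TZVP//B3LYP-D3(BJ)/def2-SVP in the gas phase was 1.4 kcal/mol too low, which counts as a hit.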